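Question: along which of four six-membered cyclic transition states, chair or boat, giving the E or the Z alkene, does this allyl vinyl ether rearrange, and how high is each barrier?

Start with the structure as drawn, `Brc1ccc([C@@H:7]([O:1][CH:9]=[CH2:2])[CH:5]=[CH2:3])cc1`. C7 is the crowded centre of the molecule in terms of bonding: it bears the bromophenyl ring, the ether oxygen O1 and the vinyl group made of C5 and C3. On its other side O1 carries a second vinyl group, made of C9 and the methylene end C2. The chain running from C2 over C9, O1, C7 and C5 to C3 has six atoms. In every path C2-C3 forms and O1-C7 breaks. C9-O1 rises to a double bond and C7-C5 rises to a double bond, while C2-C9 drops to a single bond and C5-C3 drops to a single bond. The product is an aldehyde with a new alkene next to the aryl ring, either `O=CCC/C=C/c1ccc(Br)cc1` or `O=CCC/C=C\c1ccc(Br)cc1`. The bonds are the same throughout, and the paths go by the names boat E-alkene, chair E-alkene, boat Z-alkene and chair Z-alkene.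

From the structures alone, the forecaster reasoned that the orientation of the aryl group on C7 would decide both alkene geometry and barrier. A chair with the aryl group pointing outward should give the E alkene and should let the aryl ring begin to conjugate with the developing double bond. The forecaster expected a chair with the aryl group leaning over the ring to give the Z alkene at some added cost. A boat would eclipse the two three-atom halves, and the forecaster thought that penalty should outweigh the one for an inward-leaning aryl group in a chair. The boat with the aryl group turned inward should carry both penalties.

For the convention, energies are given in electronic energy at ωB97M-V/def2-TZVP//B3LYP-D3(BJ)/def2-SVP in the gas phase, unless something else is named, and a barrier is counted from the reactant at its lowest located minimum. On the ranking, the blind forecast that the barriers would rise in the order the chair E-alkene path, the chair Z-alkene path, the boat E-alkene path and the boat Z-alkene path holds: in rising order of the barrier in electronic energy above the reactant at its lowest located minimum at ωB97M-V/def2-TZVP//B3LYP-D3(BJ)/def2-SVP in the gas phase: the chair E-alkene path, 30.4 kcal/mol; the chair Z-alkene path, 31.9 kcal/mol; the boat E-alkene path, 35.2 kcal/mol; the boat Z-alkene path, 36.6 kcal/mol.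

Between the two chairs, the chair E-alkene path is favoured over the chair Z-alkene path, of the paths computed. The gap between them is a direct result of the calculation: the barrier in electronic energy above the reactant at its lowest located minimum at ωB97M-V/def2-TZVP//B3LYP-D3(BJ)/def2-SVP in the gas phase of the chair Z-alkene path lies 1.5 kcal/mol above that of the chair E-alkene path. Chair against boat for the same alkene, the barrier in electronic energy above the reactant at its lowest located minimum at ωB97M-V/def2-TZVP//B3LYP-D3(BJ)/def2-SVP in the gas phase of the chair E-alkene path lies 4.8 kcal/mol below that of the boat E-alkene path.

What do the saddle points look like? To fix terms, charges are IAO charges and bond orders are Wiberg bond orders in the IAO basis, at B3LYP-D3(BJ)/def2-SVP. In the calculation, the transition state is central in all four paths. As for the two sigma bonds, C2-C3 has made 24% of its change in bond order at the transition state of the chair E-alkene path, and O1-C7 has made 57% of its change in bond order. For comparison, C2-C3 has made 20% of its change in bond order at the transition state of the boat E-alkene path, and O1-C7 has made 63% of its change in bond order.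

Does the reaction energy go along with the barrier here?

Among the four paths, in three of the four pairs that differ in both, the lower barrier in electronic energy above the reactant at its lowest located minimum at ωB97M-V/def2-TZVP//B3LYP-D3(BJ)/def2-SVP in the gas phase goes with the lower reaction energy between the separate, relaxed molecules of the two sides, in the other one with the higher; in two further pairs the barrier differs though the reaction energy does not.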